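`C=[N:6][CH:7]=C.N/[N:3]=[CH:2]/N`

Amino groups sit on both atoms of the C2-N3 double bond in `N/[N:3]=[CH:2]/N`: one on C2, which also carries a hydrogen, and one on N3, which carries no hydrogen. The other molecule, `C=[N:6][CH:7]=C`, is an open chain of four heavy atoms. A methylene carbon is doubly bonded to N6, N6 is singly bonded to C7, and C7, with one hydrogen, is doubly bonded to a terminal methylene carbon. N6 therefore bears no hydrogen and stands between a methylene carbon and a vinyl group. The step as drawn is `C=[N:6][CH:7]=C.N/[N:3]=[CH:2]/N>>C=[N:6][CH:2](N)[N:3](N)[CH:7]=C`. Steps of two public data sets, computed anew, with the same pattern of forming, breaking and order-changing bonds between the same elements make up its class. No atom carries a formal charge on either side of the arrow, and no hydrogen changes its atom. Two bonds form and one breaks. C2-N6 forms, joining the imine nitrogen to the carbon that bears an amino group. N3-C7 forms, joining the vinyl carbon to the nitrogen that bears the other amino group. C7-N6 breaks, so the vinyl group passes from N6 to N3. C2-N3 drops to a single bond. At the saddle point, C2, N3, C7 and N6 form a ring of four atoms. The product `C=[CH:7][N:3](N)[CH:2](N)[N:6]=C` is an open chain in which C2 now bears N6, its amino group, its hydrogen and N3 through single bonds alone, while N3 bears the vinyl group beside its amino group. N6 keeps its double bond to the methylene carbon.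

Counted from the separated molecules: electronic energies, gas phase, geometries from B3LYP-D3(BJ)/def2-SVP throughout. -6.6 kcal/mol: by so much this step's barrier moves from B3LYP/def2-SVP, 58.2 kcal/mol, to B3LYP-D3(BJ)/def2-SVP, 51.6 kcal/mol. Eight of ten of the 106 steps of its class computed alike show a move between -8.1 kcal/mol and -5.1 kcal/mol, with a median of -6.7 kcal/mol: this step lies inside that span. The barrier at B3LYP/def2-SVP with the class's median added came within 1.6 kcal/mol of the barrier at B3LYP-D3(BJ)/def2-SVP in eight of ten or more of these steps: allow for as much on a next step of the class. For this step the sum is 51.5 kcal/mol and the barrier at B3LYP-D3(BJ)/def2-SVP 51.6 kcal/mol: 0.1 kcal/mol apart, within the allowance; with nothing added the two barriers lie 6.6 kcal/mol apart; this step is itself among the 106 steps counted.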